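`C=[CH:5][NH:2][C:8](C)(C)[CH:4](C)O`

Three bonds have to be made or broken, C4-H5, C5-H5 and C8-C4, in `C=[CH:5][NH:2][C:8](C)(C)[CH:4](C)O>>C=[C-:5][NH+:2]=[C:8](C)C.C[CH2:4]O`. Its class: steps of two public data sets, computed anew, in which bonds between the same elements form, break and change their order in the same pattern.

What is the starting molecule? It is a single open chain with the nitrogen N2 near its middle, and it contains a ring nowhere. N2 bears one hydrogen and links a vinyl group to C8. Within that vinyl group, C5 bears H5 and is double-bonded to a terminal methylene carbon.

Which groups stand on the other reacting atoms? C8 is a quaternary carbon: it bears two methyl groups and is joined to N2 and to C4. C4 bears a methyl group, a hydroxyl group and one hydrogen, and its fourth bond goes to C8. The chain therefore holds an amine nitrogen and an alcohol oxygen on neighbouring carbons, C8 and C4.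

Which bonds change, and between which atoms? C8-C4 breaks, and this divides the reactant into two molecules. C5-H5 breaks too, and C4-H5 forms in the same step, with H5 passing from C5 to C4. C8-N2 rises to a double bond. The hydroxyl group on C4 and the hydrogen on N2 stay where they are, and the double bond at C5 stays double as drawn.

What is new in the products? One is ethanol, in which C4 now bears the former H5 in the place of C8. The other has a double bond between N2 and the dimethyl-substituted C8, a formal positive charge on N2, and a formal negative charge on C5, which now bears no hydrogen.

Geometries from B3LYP-D3(BJ)/def2-SVP; on them electronic energies in the gas phase, barriers from the minimum at the reactant end of the path.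

Between B3LYP/def2-SVP and B3LYP-D3(BJ)/def2-SVP this step's barrier moves by +0.8 kcal/mol: from 83.0 kcal/mol to 83.8 kcal/mol.

The class's own record, 48 steps computed alike: a median move of -0.2 kcal/mol, eight of ten from -0.7 kcal/mol to +0.2 kcal/mol: this step lies over the upper end of that span.

A small median move, -0.2 kcal/mol: what counts on a next step of this class computed alike is the allowance, 0.5 kcal/mol around the barrier at B3LYP/def2-SVP with the median added: it held in eight of ten or more of these steps.

For this step the sum is 82.8 kcal/mol and the barrier at B3LYP-D3(BJ)/def2-SVP 83.8 kcal/mol: 1.0 kcal/mol apart, outside the allowance; taken as it is, the barrier at B3LYP/def2-SVP misses that at B3LYP-D3(BJ)/def2-SVP by 0.8 kcal/mol; this step is itself among the 48 steps counted.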